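`O=[N+]([O-])[c:6]1nc[cH:8][n:7][n:4]1.C[Si](C)(C)C[C:9]#[CH:3]`

Two bonds to make, C6-C9 and C8-C3, and two to break, C6-N4 and N7-C8, in this step: `O=[N+]([O-])[c:6]1nc[cH:8][n:7][n:4]1.C[Si](C)(C)C[C:9]#[CH:3]>>C[Si](C)(C)C[c:9]1[c:6]([N+](=O)[O-])nc[cH:8][cH:3]1.[N:7]#[N:4]`. The step drawn here, read from left to right, is a Diels-Alder reaction of a triazine or pyridazine with an alkyne in which dinitrogen leaves in the same kinetic step. From the saddle point the path followed at this level leads down to the aromatic ring and dinitrogen and passes the bicyclic adduct's geometry without stopping at a minimum.

`O=[N+]([O-])[c:6]1nc[cH:8][n:7][n:4]1` is a six-membered ring with three nitrogen atoms and a nitro group. The nitro group stands on C6, and N4 and N7 are the two bonded ring nitrogens on the path from C6 to C8. The third ring nitrogen, bonded to C6, has no label and stays in the ring. In `[CH:3]#[C:9]C[Si](C)(C)C` the triple bond runs from C9, which carries the methylene with the trimethylsilyl group, to the terminal C3, which carries a hydrogen. So C9 joins C6 and C3 joins C8. N4 and N7 leave as `N#N`. What stays is `C[Si](C)(C)C[c:9]1[cH:3][cH:8]cn[c:6]1[N+](=O)[O-]`, with C6 and C9 neighbours in the ring and the nitro group on C6 beside the methylene on C9.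

The setting, unless another is named: electronic energy, B3LYP-D3(BJ)/def2-SVP, the gas phase, with a barrier measured from the complex of the two partners. The charges are IAO charges and the bond orders are of Wiberg's kind, in the IAO basis. Three things to settle as I go: the place of the top, its height, and the sequence of the bonds.

Where does the transition state lie? The transition state is reached at 17% of the stretch of the path in which the bonds change. The bonds to read there are C8-C3, C6-C9, C6-N4 and N7-C8: the point at 17% of the stretch of the path in which the bonds change has an electronic energy at B3LYP-D3(BJ)/def2-SVP in the gas phase of 21.7 kcal/mol above the complex of the two partners, with 2.51 Å for C6-C9 (bond order 0.21), 1.99 Å for C8-C3 (0.44), 1.36 Å for C6-N4 (1.28), 1.39 Å for N7-C8 (1.22). How far have the bond changes come on average? Judged by how far the bond changes have come at the transition state, 20% on average (under 40% early, over 60% late), the transition state is early; the per cent of the stretch says where it lies on the way, which is another measure.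

How high is the barrier? The calculation gives a 21.7 kcal/mol barrier at B3LYP-D3(BJ)/def2-SVP in the gas phase, in electronic energy, above the complex of the two partners. Beside it stands a 26.4 kcal/mol barrier at ωB97M-V/def2-TZVP//B3LYP-D3(BJ)/def2-SVP in the gas phase, in electronic energy, above the complex of the two partners.

How do the bonds that form compare with those that break at the top? At the transition state, C8-C3 is further along than C6-N4, and at the transition state, C6-C9 and C6-N4 are about equally far along.

Do the bonds change together or one after the other? Along the path C8-C3 changes before C6-N4, and along the path C6-C9 changes before N7-C8. For the two bonds that break, along the path N7-C8 and C6-N4 change together. For the two new bonds, C8-C3 is half changed at 27% of the stretch of the path in which the bonds change, and C6-C9 is half changed at 42% of that stretch. The path runs in two stages through a single transition state, with no minimum between them.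

Now C6-N4 and N7-C8 again, beside C6-C9 and C8-C3: the point at 51% of the stretch of the path in which the bonds change has an electronic energy at B3LYP-D3(BJ)/def2-SVP in the gas phase of 16.1 kcal/mol below the complex of the two partners, with 1.74 Å for C6-C9 (bond order 0.84), 1.54 Å for C8-C3 (0.97), 1.49 Å for C6-N4 (0.94), 1.53 Å for N7-C8 (0.91). At 51% of that stretch the path is not yet at its end: the energy there lies 82.1 kcal/mol above the minimum at the product end of the path. The step as drawn has a -98.2 kcal/mol reaction energy at B3LYP-D3(BJ)/def2-SVP in the gas phase, in electronic energy, between the minima at the two ends of the path.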